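Start with the drawing. In `C1CC([CH2:5][N+:4]#[C-:9])C1` the isocyanide group hangs on a methylene carbon, C5, and C5 is joined on its other side to a cyclobutane ring. N4 carries the formal positive charge, and the terminal carbon C9 carries the formal negative charge. The product `C1CC([CH2:5][C:9]#[N:4])C1` has the same skeleton with the two-atom unit turned round. The C5-N4 bond breaks and the C5-C9 bond forms, all within one molecule. The ring carbons keep every bond they had.

A forecaster who saw only these structures expected the methylene group to slide across from nitrogen to carbon through a tight bridged arrangement. The forecaster reasoned that the height of the climb would depend on how well the migrating carbon could carry some positive character on the way. Since C5 is a primary carbon, it expected about the climb of a plain primary alkyl isocyanide. The ring was thought neither to help nor to hinder, on the mistaken ground that it is remote from the reacting atoms; it is in fact bonded directly to C5. For the energy balance the forecaster argued that a nitrile, drawn free of formal charges, should be the more stable arrangement, so that energy would be released.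

Before any figure, the convention: barriers are counted from the reactant at its lowest located minimum; unless something else is named they are given in electronic energy, in the gas phase, at ωB97M-V/def2-TZVP//B3LYP-D3(BJ)/def2-SVP. On that footing the saddle point of the migration stands at a barrier in electronic energy above the reactant at its lowest located minimum at ωB97M-V/def2-TZVP//B3LYP-D3(BJ)/def2-SVP in the gas phase that comes to 37.6 kcal/mol. On the height of the climb, the blind forecast of 38.0 kcal/mol for the barrier in electronic energy above the reactant at its lowest located minimum at ωB97M-V/def2-TZVP//B3LYP-D3(BJ)/def2-SVP in the gas phase came out 0.4 kcal/mol too high, which counts as a hit.

That number is one way of quoting this saddle point among several. The first correction is for vibration: going from electronic energy to electronic energy with zero-point energy at B3LYP-D3(BJ)/def2-SVP in the gas phase lowers the barrier, counted from the reactant at its lowest located minimum, by 1.9 kcal/mol. Next comes the thermal part, which leaves a barrier in enthalpy above the reactant at its lowest located minimum at ωB97M-V/def2-TZVP//B3LYP-D3(BJ)/def2-SVP in the gas phase that comes to 35.7 kcal/mol. The free energy of activation is the free energy of the transition state minus that of the reactant, and it is the quantity that goes into a rate constant. In its harmonic form the calculation finds a barrier in free energy (harmonic, 1 atm) above the reactant at its lowest located minimum at ωB97M-V/def2-TZVP//B3LYP-D3(BJ)/def2-SVP in the gas phase that comes to 35.7 kcal/mol. With the soft vibrations handled separately, the result is a barrier in free energy (low modes after Grimme, 1 atm) above the reactant at its lowest located minimum at ωB97M-V/def2-TZVP//B3LYP-D3(BJ)/def2-SVP in the gas phase that comes to 35.7 kcal/mol. A change of standard state gives a barrier in free energy (low modes after Grimme, 1 M) above the reactant at its lowest located minimum at ωB97M-V/def2-TZVP//B3LYP-D3(BJ)/def2-SVP in the gas phase that comes to 35.7 kcal/mol.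

Where the count starts is a separate matter. Followed back from the saddle point, the path ends in a minimum of its own, and from there the molecule faces a barrier in electronic energy above the minimum at the reactant end of the path at ωB97M-V/def2-TZVP//B3LYP-D3(BJ)/def2-SVP in the gas phase that comes to 37.1 kcal/mol.

Last comes the balance between the two sides, which the computed energies put at a reaction energy of -20.5 kcal/mol in electronic energy between the separate, relaxed molecules of the two sides at ωB97M-V/def2-TZVP//B3LYP-D3(BJ)/def2-SVP in the gas phase. The blind forecast of -24.0 kcal/mol for the reaction energy in electronic energy between the separate, relaxed molecules of the two sides at ωB97M-V/def2-TZVP//B3LYP-D3(BJ)/def2-SVP in the gas phase came out 3.5 kcal/mol too low.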